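`COC(OC)[C@@H:2]([CH:4]=[CH2:7])[S:5][C:8]#[N:1]`

I start from the drawing. C2 is the carbon that matters: it carries the sulfur S5, a vinyl group made of C4 and C7, a hydrogen, and a carbon with two methoxy groups. S5 in turn carries C8, and C8 is triply bonded to N1. The step as drawn is `COC(OC)[C@@H:2]([CH:4]=[CH2:7])[S:5][C:8]#[N:1]>>COC(OC)/[CH:2]=[CH:4]\[CH2:7][N:1]=[C:8]=[S:5]`.

Now I read the changes. N1-C7 forms and S5-C2 breaks. C8-S5 rises to a double bond, C2-C4 rises to a double bond, N1-C8 drops to a double bond, and C4-C7 drops to a single bond. The chain N1, C8, S5, C2, C4, C7 holds six atoms, and N1 must reach C7 across it. As drawn, from left to right, this step is a [3,3]-sigmatropic rearrangement of an allylic cyanate or thiocyanate to an isocyanate or isothiocyanate.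

So I have three questions. How high is the saddle point? How far does that number move when I change the kind of energy? How far does it move when I change the level?

I need a convention before any number. Unless something else is named, an energy here is an electronic energy at ωB97M-V/def2-TZVP on geometries from B3LYP-D3(BJ)/def2-SVP in the gas phase, and a barrier is counted from the reactant at its lowest located minimum. On that footing, the calculation gives a barrier of 26.4 kcal/mol in electronic energy above the reactant at its lowest located minimum at ωB97M-V/def2-TZVP//B3LYP-D3(BJ)/def2-SVP in the gas phase.

I go through the kinds of energy now. Zero-point energy is the vibrational energy that every molecule retains even at absolute zero. With that term included, I have a barrier of 26.1 kcal/mol in electronic energy with zero-point energy above the reactant at its lowest located minimum at ωB97M-V/def2-TZVP//B3LYP-D3(BJ)/def2-SVP in the gas phase. Enthalpy is next, and there I find a barrier of 25.6 kcal/mol in enthalpy above the reactant at its lowest located minimum at ωB97M-V/def2-TZVP//B3LYP-D3(BJ)/def2-SVP in the gas phase. Free energy comes after it, with a barrier of 27.0 kcal/mol in free energy (harmonic, 1 atm) above the reactant at its lowest located minimum at ωB97M-V/def2-TZVP//B3LYP-D3(BJ)/def2-SVP in the gas phase. I change the treatment of the low modes and get a barrier of 26.7 kcal/mol in free energy (low modes after Grimme, 1 atm) above the reactant at its lowest located minimum at ωB97M-V/def2-TZVP//B3LYP-D3(BJ)/def2-SVP in the gas phase. The standard state is my final switch. The harmonic treatment now gives a barrier of 27.0 kcal/mol in free energy (harmonic, 1 M) above the reactant at its lowest located minimum at ωB97M-V/def2-TZVP//B3LYP-D3(BJ)/def2-SVP in the gas phase. The Grimme treatment gives a barrier of 26.7 kcal/mol in free energy (low modes after Grimme, 1 M) above the reactant at its lowest located minimum at ωB97M-V/def2-TZVP//B3LYP-D3(BJ)/def2-SVP in the gas phase.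

I keep the geometries and switch the level. The barrier in electronic energy above the reactant at its lowest located minimum in the gas phase, always with the saddle point and the minima on both sides as optimised at B3LYP-D3(BJ)/def2-SVP, comes to 18.0 kcal/mol at B3LYP-D3(BJ)/def2-SVP, 21.7 kcal/mol at PBE0-D3(BJ)/def2-TZVP, 25.5 kcal/mol at ωB97X-D/def2-SVP, 26.1 kcal/mol at ωB97X-D/def2-TZVP and 26.4 kcal/mol at ωB97M-V/def2-TZVP. I set each one against the geometry's own level. Here, in electronic energy in the gas phase, the change from B3LYP-D3(BJ)/def2-SVP to PBE0-D3(BJ)/def2-TZVP//B3LYP-D3(BJ)/def2-SVP raises the barrier, counted from the reactant at its lowest located minimum, by 3.7 kcal/mol. Then, in electronic energy in the gas phase, the change from B3LYP-D3(BJ)/def2-SVP to ωB97X-D/def2-SVP//B3LYP-D3(BJ)/def2-SVP raises the barrier, counted from the reactant at its lowest located minimum, by 7.5 kcal/mol. And in electronic energy in the gas phase, the change from B3LYP-D3(BJ)/def2-SVP to ωB97X-D/def2-TZVP//B3LYP-D3(BJ)/def2-SVP raises the barrier, counted from the reactant at its lowest located minimum, by 8.1 kcal/mol.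

Where does the step lead? The step has a reaction energy of -11.4 kcal/mol in electronic energy between the minima at the two ends of the path at B3LYP-D3(BJ)/def2-SVP in the gas phase. The path has a reaction energy of -3.4 kcal/mol in electronic energy between the minima at the two ends of the path at ωB97M-V/def2-TZVP//B3LYP-D3(BJ)/def2-SVP in the gas phase.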